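The bonds to be made and broken stand in the drawn reaction `C[C:6](=O)/[C:1](N)=[CH:3]\[OH:9]>>C[C:6](=O)[OH:9].N[C:1]#[CH:3]`: C6-O9 forms, while C6-C1 and C3-O9 break. The class of this step gathers steps that start from one molecule, drawn from a public data set and recomputed alike, in each of which, as here, a carbon-oxygen bond forms, a carbon-carbon bond breaks, a carbon-oxygen bond breaks and a carbon-carbon double bond becomes a triple bond. The sorting looks at the changing bonds and at which of them share an atom, at nothing beyond in the molecule; the members hold up to 10 non-hydrogen atoms. The reactant is one open-chain molecule, an enol with an acetyl group and an amino group on the same alkene carbon. C1 bears the amino nitrogen and is joined to C6, the carbonyl carbon of the acetyl group, which also carries a methyl group and a carbonyl oxygen. C3, the other end of the double bond, bears one hydrogen and the hydroxyl oxygen O9. As drawn, the acetyl group and the hydroxyl group stand cis across the double bond. At the saddle point the reacting atoms C6, C1, C3 and O9 form a ring of four atoms. C1-C3 rises to a triple bond. One product is acetic acid, whose C6 now bears O9 as its hydroxyl group; the other is ethynamine, whose triple bond ends in C1 with the amino group and in C3 with its hydrogen. The geometries come from B3LYP-D3(BJ)/def2-SVP; the barriers, electronic energies in the gas phase, count from the minimum at the reactant end of the path. The barrier of this step: 76.9 kcal/mol at B3LYP-D3(BJ)/def2-SVP; 75.6 kcal/mol at ωB97M-V/def2-TZVP; the move, -1.3 kcal/mol. Its class, 87 steps computed alike, has a median of +0.3 kcal/mol for that change, with eight of ten from -4.0 kcal/mol to +4.1 kcal/mol: this step lies inside that span. The class's median move is small, +0.3 kcal/mol, so it is the allowance that counts; for a next step computed alike expect the barrier at ωB97M-V/def2-TZVP within 4.3 kcal/mol of its barrier at B3LYP-D3(BJ)/def2-SVP plus the class's median: of the steps counted, eight of ten or more bear that out. With nothing added this step's barriers at B3LYP-D3(BJ)/def2-SVP and at ωB97M-V/def2-TZVP lie 1.3 kcal/mol apart; the class's median added gives a sum of 77.2 kcal/mol, 1.6 kcal/mol away: within the allowance; here the barrier at B3LYP-D3(BJ)/def2-SVP taken as it is lies nearer than the sum. This step belongs to the 87 steps counted.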